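`C[C:8]1(C)[C:7](=O)[O:3][C@@H:4]1C1OCCO1>>C[C:8](C)=[CH:4]C1OCCO1.O=[C:7]=[O:3]`

`C[C:8]1(C)[C:7](=O)[O:3][C@@H:4]1c1ccncc1>>C[C:8](C)=[CH:4]c1ccncc1.O=[C:7]=[O:3]`

As drawn, from left to right, either reaction is a loss of carbon dioxide from a beta-lactone ([2+2] cycloreversion to an alkene).

Same in both the 1,3-dioxolan-2-yl member and the 4-pyridyl member: the reactant is a beta-lactone, a four-membered ring made of C8, C7, O3 and C4. C7 is the carbonyl carbon, and O3 is the ring oxygen linking it to C4. C8 carries two methyl groups; C4 carries one hydrogen. Two ring bonds break, C8-C7 and C4-O3, and no new link between atoms appears in the drawing. The other two ring bonds stay and change instead: C8-C4 rises to a double bond, and O3-C7 rises to a double bond. One product is carbon dioxide, made of C7, O3 and the carbonyl oxygen. The other is an alkene, with C8 still holding its two methyl groups and C4 still holding its hydrogen.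

The one change is the group on C4, directly on a reacting atom. In the 1,3-dioxolan-2-yl member it is a saturated five-membered ring with two oxygens, bonded to C4 through the carbon between them. In the 4-pyridyl member it is a six-membered pyridine ring, bonded to C4 through the carbon opposite the ring nitrogen. Either group ends up on the alkene carbon C4.

All barriers here are electronic energies in the gas phase; the energies at both levels rest on the geometries optimised at B3LYP-D3(BJ)/def2-SVP; either member's barrier starts from the reactant at its lowest located minimum; which barrier is the lower is said only for gaps over 1.0 kcal/mol.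

At B3LYP-D3(BJ)/def2-SVP, the 1,3-dioxolan-2-yl member has a barrier of 38.9 kcal/mol and the 4-pyridyl member one of 39.3 kcal/mol; with 0.4 kcal/mol between the two, the barriers are too close to call.

At ωB97M-V/def2-TZVP the barrier is 44.0 kcal/mol for the 1,3-dioxolan-2-yl member and 45.7 kcal/mol for the 4-pyridyl member; the 1,3-dioxolan-2-yl member's is the lower by 1.7 kcal/mol.

Between B3LYP-D3(BJ)/def2-SVP and ωB97M-V/def2-TZVP the two barriers move by +5.1 kcal/mol (the 1,3-dioxolan-2-yl member) and +6.4 kcal/mol (the 4-pyridyl member); the gap between the two, counted as the 4-pyridyl member's barrier less the 1,3-dioxolan-2-yl member's, changes from +0.4 kcal/mol to +1.7 kcal/mol, by 1.3 kcal/mol.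

Over 196 counted pairs, made of 106 reactions of this class, a gap moves by 0.8 kcal/mol in the median where a barrier moves by 6.1 kcal/mol (sizes alone), and by 2.0 kcal/mol or less in eight pairs of ten; the order that is called at B3LYP-D3(BJ)/def2-SVP, in 151 pairs, stands at ωB97M-V/def2-TZVP in 119, is turned round in 4 and is too close to call in 28; this pair is one of those counted.

For a further pair of this class, the gap at ωB97M-V/def2-TZVP is estimated as the gap at B3LYP-D3(BJ)/def2-SVP, plus or minus 2.0 kcal/mol in eight cases of ten; a single barrier is another matter: its median move, 6.1 kcal/mol, is at least twice the gap's, 0.8 kcal/mol; these numbers leave aside how near either level comes to the truth.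

Here the gap moves by 1.3 kcal/mol, which is within the allowance of 2.0 kcal/mol; at B3LYP-D3(BJ)/def2-SVP the two are too close to call; at ωB97M-V/def2-TZVP the 1,3-dioxolan-2-yl member has the lower barrier.

How often such an estimate holds was counted on some computed cases of the class; for further cases it may hold less often.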